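`CO[C:3]1=[N:6][C@H:2](c2ccccc2)[CH2:5]1>>CO[C:3](/[N:6]=[CH:2]/c1ccccc1)=[CH2:5]`

`CO[C:3]1=[N:6][C@H:2](C2OCCO2)[CH2:5]1>>CO[C:3](/[N:6]=[CH:2]/C1OCCO1)=[CH2:5]`

The two reactions drawn here belong to one class: read from left to right, each is a four-electron ring opening of a 1-azetine.

The single change between the two structures is one substituent: phenyl in the phenyl member, 1,3-dioxolan-2-yl in the 1,3-dioxolan-2-yl member. The second of these groups is a saturated five-membered ring with two oxygen atoms, attached through the carbon that lies between them. Each reactant is built on a four-membered ring of three carbons and one nitrogen. Around this ring run C3, N6, C2 and C5. C3 bears a methoxy group and is double-bonded to N6, and C5 is a methylene carbon. C2 bears one hydrogen and the varied group, with a defined configuration as drawn. The varied group thus sits directly on a reacting atom, C2, one end of the bond that breaks. In both reactions C5-C2 breaks, and the ring opens there. No bond forms between atoms that were unbonded. C3-N6 drops to a single bond, while C5-C3 and N6-C2 each rise to a double bond. Each product is an open chain: C5 is a terminal methylene, C3 keeps the methoxy group, and C2 is an imine carbon that keeps its hydrogen and the varied group.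

Which barrier is the lower is said only for gaps over 1.0 kcal/mol; the geometries come from the gas phase for both media; either member's barrier starts from the reactant at its lowest located minimum; the barriers are given in electronic energy, all of them at B3LYP-D3(BJ)/def2-SVP.

For the phenyl member the barrier in the gas phase is 28.4 kcal/mol, for the 1,3-dioxolan-2-yl member it is 38.1 kcal/mol: the phenyl member has the lower barrier, by 9.7 kcal/mol.

In a conductor-like polarizable continuum model of acetonitrile one finds a barrier of 29.0 kcal/mol for the phenyl member and of 38.0 kcal/mol for the 1,3-dioxolan-2-yl member; between the two lies a gap of 9.0 kcal/mol, the phenyl member being the lower.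

Going from the gas phase to the conductor-like model of acetonitrile, the barrier of the phenyl member moves by +0.6 kcal/mol, that of the 1,3-dioxolan-2-yl member by -0.1 kcal/mol; the gap, the 1,3-dioxolan-2-yl member's barrier less the phenyl member's, goes from +9.7 kcal/mol to +9.0 kcal/mol: a move of 0.7 kcal/mol.

Across 399 counted pairs of 336 reactions in this class, barriers move by 0.4 kcal/mol in the median, gaps by 0.4 kcal/mol, each taken without its sign; in eight of ten pairs the gap moves by 0.9 kcal/mol at most; of the 266 pairs whose gap is called in the gas phase, the order in the conductor-like model of acetonitrile is the same in 248, the reverse in none and too close to call in 18; the count takes in this pair too.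

With a further pair of the class in view, what the gap is in the gas phase serves as the estimate in the conductor-like model of acetonitrile, and eight of ten stay within 0.9 kcal/mol of that; a barrier's own median move, 0.4 kcal/mol, does not exceed a gap's 0.4 kcal/mol; what is counted is what the change of medium does to a pair's gap, not the error of the continuum model.

Worked on this pair: a move of 0.7 kcal/mol, within the allowance of 0.9 kcal/mol; the order of the two holds, with the phenyl member the lower in the gas phase as in the conductor-like model of acetonitrile.

How often such an estimate holds was counted on some computed cases of the class; for further cases it may hold less often.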